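`[Pd:1](<-[P:6](C)(C)C)([C@@H:5](C(=O)OC)[CH2:4]c1ncccc1C(Nc1cc(cc(O)c1)Cc1ccccc1)=O)[Cl:3]`

Start with what this step leaves alone. The pyridine ring, the amide on it, the phenol ring on the amide nitrogen with its benzyl group, and the methyl ester on C5 all come through with every bond in place. Read outward from C4: the pyridine ring joins C4 through the carbon beside its ring nitrogen, and the amide sits on the next ring carbon along. The phenol ring carries its hydroxyl and its benzyl group at the two positions meta to the amide nitrogen. Here is the step: `[Pd:1](<-[P:6](C)(C)C)([C@@H:5](C(=O)OC)[CH2:4]c1ncccc1C(Nc1cc(cc(O)c1)Cc1ccccc1)=O)[Cl:3]>>[PdH:1]<-1(<-[CH:4](=[CH:5]1C(=O)OC)c1c(C(Nc2cc(O)cc(c2)Cc2ccccc2)=O)cccn1)(<-[P:6](C)(C)C)[Cl:3]`.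

The step is the loss of a beta hydrogen from a palladium alkyl to the metal. Pd1 sits on C5, the carbon that carries the ester, and C4 beside it holds the pyridine ring and H4. OrbMol v2 (a neural network potential) produced both energies and geometries. An arrow marks a ligand atom that lends electrons to the metal, and arrows from neighbouring carbons stand together for one side-on hold. The ligands on Pd1 at the start include trimethylphosphine and chloride. As drawn, Pd1-H4 forms, and C4-H4 breaks; C4 joins Pd1 as part of the bound alkene. The drawing omits it, but at the start H4 and C4 are already held by Pd1, an agostic contact.

The drawing leaves some things open. Where do the ligands stand around the metal at each end of the step? Which way do the ester and the pyridine ring point on the alkene? How far along is the hydrogen at the saddle point, and how do the other contacts on the metal follow it?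

At the start C5 stands across Pd1 from P6, at the end the former H4 from Cl3; forms with the ligands rearranged were not computed. At the end the two groups on the bound alkene stand on opposite sides of the double bond.

Follow the hydrogen first. In the reactant form C4-H4 is 1.23 Å, at the transition state 1.66 Å. Pd1-H4 moves from 1.56 Å at the saddle point to 1.53 Å in the product form. Then take the carbon pair that becomes the alkene. C5-C4 moves from 1.48 Å through 1.41 Å in the transition state to 1.37 Å. In the reactant form Pd1-C4 is 2.26 Å, at the transition state 2.23 Å. In the reactant form Pd1-C5 is 2.05 Å, at the transition state 2.16 Å, in the product form 2.25 Å. Then come the two ligands that stay on the metal throughout. In the reactant form Pd1-P6 is 2.33 Å, at the saddle point 2.28 Å, in the product form 2.25 Å, and Pd1-Cl3 comes to 2.37 Å in the transition structure, against 2.32 Å in the reactant form and 2.41 Å in the product form. The last reading is an angle at the metal. The angle C5-Pd1-Cl3 is 100° in the reactant form, 98° in the transition state and 89° in the product form.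

The energies come at the end, and they need one word on method. OrbMol v2 approximates ωB97M-V/def2-TZVPD, and a small network trained at this level on like steps corrected the electronic energies. How much does the hydrogen shift cost, and where does the end lie? Values are gas-phase electronic energy, measured from the starting form. This step carries a barrier of 1.6 kcal/mol. The barrier rests on one starting conformer. The end lies at -0.9 kcal/mol against the start, which counts as level. One barrier of the step, forward or back, is near the error of the method. The electronic energies contain no zero-point energy, and a hydrogen moves in this step.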